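A: How high is the barrier for this sugar-like ring to change shape?

B: Look at the drawing before we answer that: `C1(C2C(=CCO1)[C@H]([C@@H](OC=2)[O:3][C@H:6]1[C@@H:11]([C@H:8]([C@H:4]([O:2]C(C)=O)[C@@H:9]([CH2:5]SC(=O)C)[O:1]1)[O:10]C(=O)C)[O:7]C(C)=O)C=C)=O`.

A: The origin of the energies and structures is OrbMol v2, a neural network potential. Which part of this structure moves?

B: The moving part is the ring C6-C11-C8-C4-C9-O1, with O1 as its sole ring oxygen. The motion is a tetrahydropyran ring passing out of its chair.

A: What hangs on that ring?

B: Acetate esters sit on C11, C8 and C4 through O7, O10 and O2. C9 carries C5, a methylene bearing a thioacetate. C6 holds O3, the acetal link to a fused lactone system with its vinyl group.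

A: Where do those groups stand at the start?

B: In the chair, O3 on C6 is equatorial, O7 on C11 is equatorial, O10 on C8 is equatorial, O2 on C4 is equatorial and C5 on C9 is equatorial.

A: What shapes does the ring take along the path?

B: The two minima are a chair and a twist-boat.

A: How does the pucker read at each point?

B: In the chair the total pucker of the ring is 0.56 Å, at the saddle point 0.54 Å, in the twist-boat 0.73 Å.

A: Now, what about the barrier we began with?

B: The zero is the starting minimum, with gas-phase electronic energy. The path crosses a saddle point 7.3 kcal/mol above the start. A single initial conformer stands behind the barrier.

A: What lies beyond the saddle?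

B: The second minimum sits 2.6 kcal/mol above the first. The profile also holds a barrier of 4.7 kcal/mol for the way back.

A: What level of theory stands behind these energies?

B: The potential was built to copy ωB97M-V/def2-TZVPD.

A: Where does this step end?

B: The step stops before the other chair, which was not calculated.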